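Start with what sits on the reacting atoms in `CCCC(CCC)[S@@H+:3][SiH2-:8]>>CCCC(CCC)[S:3][SiH3:8]`. The step drawn here, read from left to right, is a shift of a hydrogen from sulfur to silicon in the Lewis adduct of a silylene with a single thiol molecule, the second half of the insertion into the S-H bond, computed in the gas phase. What do you have on the left? The sulfur S3 has three partners: H3, Si8 and a carbon that carries two propyl chains. S3 bears the formal plus charge. Si8 bears the formal minus charge, and its partners are S3 and two hydrogens. Which bonds change? You have one new bond, Si8-H3, and one that is lost, S3-H3, in the same step: H3 passes from S3 to Si8. And what stands on the right? The product is a neutral sulfide, with both formal charges gone. S3 has two partners, the carbon and Si8, and Si8 carries three hydrogens, the former H3 among them.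

The barriers told here are electronic energies, all at B3LYP-D3(BJ)/def2-SVP; a barrier is counted from the reactant at its lowest located minimum; the geometries are those optimised in the gas phase, and a solvent model enters by single-point energies on them. This step has a barrier of 15.7 kcal/mol in the gas phase and one of 20.2 kcal/mol in a conductor-like polarizable continuum model of acetonitrile; that makes a shift of +4.5 kcal/mol. In the class as counted, 141 steps, the shifts centre on a median of +3.7 kcal/mol, with eight of ten inside +2.8 kcal/mol to +4.6 kcal/mol; this step is one of the counted; it lies within that span. When a further step of the class is taken up, the estimate of the barrier in the conductor-like model of acetonitrile is the value in the gas phase plus 3.7 kcal/mol; that estimate has a margin of 0.9 kcal/mol, the farthest that the span runs from its median; what the margin covers is the shift's spread among the counted steps, not a model's error. Taking this step as the case, 15.7 kcal/mol plus 3.7 kcal/mol is 19.4 kcal/mol; computed in the conductor-like model of acetonitrile, the barrier is 20.2 kcal/mol; the gap, 0.8 kcal/mol, lies inside the margin; had nothing been added, 4.5 kcal/mol would lie between the two.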